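As a synthetic chemist I start with the drawing: `O=C[C:9](C=O)=[S+:3][O-:4].FC(F)(F)[C:6]#[CH:8]>>O=C[C:9]1(C=O)[S:3][O:4][CH:8]=[C:6]1C(F)(F)F`. C9 carries two aldehyde groups and a double bond to S3, and S3 carries O4. The formal charges sit on that sulfur and that oxygen, plus on S3 and minus on O4. In the other partner, C6 bears the trifluoromethyl group, and C8 is the end of the triple bond with its one hydrogen.

Two bonds must form: C9-C6 and O4-C8. So the carbon with the two aldehyde groups meets the carbon with the trifluoromethyl group, and the oxygen meets the carbon with the hydrogen. In the product, C9-S3 drops to a single bond, and C6-C8 is drawn as a double bond. The charges are gone from the drawing, and C9 now holds both aldehyde groups, S3 and C6.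

As drawn, from left to right, this step is a 1,3-dipolar cycloaddition of a sulfine (a thiocarbonyl oxide) to an alkyne.

The saddle point and the minima on both sides were optimised at B3LYP-D3(BJ)/def2-SVP. At the saddle point the reacting atoms C9, S3, O4, C8 and C6 form a ring. Each other level here is a single point on those structures. How high is the barrier at each level, and how far apart do the levels put it?

From here on, unless something else is named, barriers are counted from the separated molecules and given in electronic energy, in the gas phase, at B3LYP-D3(BJ)/def2-SVP. The level of the geometry has a barrier that comes to 9.8 kcal/mol above the separated molecules, in electronic energy at B3LYP-D3(BJ)/def2-SVP in the gas phase. The single point that keeps the name of the functional and uses another basis set has a barrier that comes to 18.5 kcal/mol above the separated molecules, in electronic energy at B3LYP-D3(BJ)/def2-TZVP//B3LYP-D3(BJ)/def2-SVP in the gas phase. The single point that changes both functional and basis set has a barrier that comes to 12.4 kcal/mol above the separated molecules, in electronic energy at M06-2X/6-31G(d)//B3LYP-D3(BJ)/def2-SVP in the gas phase.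

Now the two ends of the step. The level of the geometry has a reaction energy of -64.9 kcal/mol between the separate, relaxed molecules of the two sides, in electronic energy at B3LYP-D3(BJ)/def2-SVP in the gas phase. The single point with the other basis set has a reaction energy of -46.8 kcal/mol between the separate, relaxed molecules of the two sides, in electronic energy at B3LYP-D3(BJ)/def2-TZVP//B3LYP-D3(BJ)/def2-SVP in the gas phase. The remaining single point has a reaction energy of -69.5 kcal/mol between the separate, relaxed molecules of the two sides, in electronic energy at M06-2X/6-31G(d)//B3LYP-D3(BJ)/def2-SVP in the gas phase.

What separates each single point from the geometry's own level at the saddle point? Taking them in the same order, going from B3LYP-D3(BJ)/def2-SVP to B3LYP-D3(BJ)/def2-TZVP//B3LYP-D3(BJ)/def2-SVP, in electronic energy in the gas phase, raises the barrier, counted from the separated molecules, by 8.7 kcal/mol. For the remaining single point, going from B3LYP-D3(BJ)/def2-SVP to M06-2X/6-31G(d)//B3LYP-D3(BJ)/def2-SVP, in electronic energy in the gas phase, raises the barrier, counted from the separated molecules, by 2.6 kcal/mol.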